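`COC(OC)[C:3]#[N+:7][CH-:4][C:6](C#N)=[CH2:1]`

I have one bond to make: C3-C1, in `COC(OC)[C:3]#[N+:7][CH-:4][C:6](C#N)=[CH2:1]>>COC(OC)[C:3]1=[N:7][CH:4]=[C:6](C#N)[CH2:1]1`. No bond breaks in the drawing. The step drawn here, read from left to right, is a 1,5-electrocyclisation of a C-vinyl nitrile ylide.

I read the reactant atom by atom. C3 carries the dimethoxymethyl group and is drawn triple to N7. N7 bears the formal plus charge. C4 carries one hydrogen and the formal minus charge, and it is joined to N7 and to C6. C6 carries the cyano group and is drawn double to C1, the methylene end. So the five atoms run in a chain, C3, N7, C4, C6, C1, and C3 and C1 are its two ends. Joining those ends closes a ring.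

Now I read the right side. The product as drawn has a five-membered ring and carries no formal charges. C3 keeps the dimethoxymethyl group. C6 keeps the cyano group. C3-C1 forms. C4-C6 rises to a double bond. C6-C1 drops to a single bond. C3-N7 is drawn triple on the left and double on the right. That settles the bookkeeping, and I commit to it.

Next I walk the path from the reactant end, and I need a common footing for energies and bonds. The setting, unless another is named: electronic energy, B3LYP-D3(BJ)/def2-SVP, the gas phase, with a barrier measured from the minimum at the reactant end of the path. Bond orders are Wiberg bond orders in the IAO basis.

I look at the pair C3 and C1 now. 24% into the stretch of the path in which the bonds change, the electronic energy at B3LYP-D3(BJ)/def2-SVP in the gas phase stands at 11.3 kcal/mol above the minimum at the reactant end of the path; C3-C1 is 2.54 Å long (bond order 0.24).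

Now the saddle point. Where does the transition state lie? The transition state lies at 33% of the stretch of the path in which the bonds change.

How far has C3-C1 come there? At the transition state the forming bond stands at 25% of its change in bond order; under 40% counts as early and over 60% as late, so it is early; the per cent of the stretch measures something else, the place on the way.

And how high is the barrier? The calculation gives a barrier of 11.8 kcal/mol at B3LYP-D3(BJ)/def2-SVP in the gas phase, in electronic energy, above the minimum at the reactant end of the path. Beside that stands a barrier of 10.2 kcal/mol at ωB97M-V/def2-TZVP//B3LYP-D3(BJ)/def2-SVP in the gas phase, in electronic energy, above the minimum at the reactant end of the path.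

The path runs in one stage.

I go back to C3-C1 and read it once more. 72% into the stretch of the path in which the bonds change, the electronic energy at B3LYP-D3(BJ)/def2-SVP in the gas phase stands at 5.9 kcal/mol below the minimum at the reactant end of the path; C3-C1 is 1.96 Å long (bond order 0.79).

The point at 72% of that stretch is not the path's end: its energy stands 38.5 kcal/mol above the minimum at the product end of the path. The step as drawn comes with a reaction energy of -44.4 kcal/mol at B3LYP-D3(BJ)/def2-SVP in the gas phase, in electronic energy, between the minima at the two ends of the path. B3LYP-D3(BJ)/def2-SVP puts this step's reaction energy too high: on the same geometries ωB97M-V/def2-TZVP gives -51.7 kcal/mol.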